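Reading the drawing, `C/[CH:4]=[CH:9]/[N-:3][N+:6]#[C:1]c1ccc(F)cc1>>C[C@@H:4]1[CH:9]=[N:3][N:6]=[C:1]1c1ccc(F)cc1`, C4 carries a methyl group and a hydrogen, and C1 carries a fluorophenyl ring. C4 is doubly bonded to C9, and C9 is joined to N3, which bears the formal negative charge. N3 is joined to N6, which bears the formal positive charge and is triply bonded to C1. The atoms C4, C9, N3, N6 and C1 form an open chain, so joining its two ends closes a five-membered ring. The step drawn here, read from left to right, is a 1,5-electrocyclisation of an N-vinyl nitrile imine.

One new bond, C1-C4, forms. C9-C4 drops to a single bond and N3-C9 rises to a double bond. C1-N6 is drawn triple on the left and double on the right, while N3-N6 is drawn single on both sides. What is open is this: how long is the new bond at the saddle point, how far has each of these bonds moved there, and does the path pass through any intermediate? Do the two ends of the new bond change in charge on the way? How high is the climb, and where does the step end?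

The bond orders are of Wiberg's kind, in the IAO basis and the charges are IAO charges, at B3LYP-D3(BJ)/def2-SVP. The saddle point in the calculation has a C1-C4 distance of 2.41 Å at the transition state, and the closed ring has a C1-C4 distance of 1.51 Å at the product end of the path. The same structure has a bond order of 0.32 for C1-C4 at the transition state, and C1-C4 has covered 27% of the way to its product bond order. Within the vinyl part of the chain, the optimised structure shows a bond order of 1.52 for C9-C4 and a bond order of 1.36 for N3-C9. Around N6 it shows a bond order of 1.93 for C1-N6 and a bond order of 1.36 for N3-N6. This is an early transition state, and the path has a single stage.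

On the charges, the computed values run C1 with a charge of 0.04 e at the reactant end of the path, then C1 with a charge of 0.01 e at the transition state. At the other end of the new bond they run C4 with a charge of -0.20 e at the reactant end of the path, then C4 with a charge of -0.18 e at the transition state.

That leaves the energies. Energies are given in enthalpy at ωB97X-D/def2-TZVP//B3LYP-D3(BJ)/def2-SVP in the gas phase and a barrier is counted from the minimum at the reactant end of the path, unless something else is named. The climb to the saddle point comes out as a 13.5 kcal/mol barrier at ωB97X-D/def2-TZVP//B3LYP-D3(BJ)/def2-SVP in the gas phase, in enthalpy, above the minimum at the reactant end of the path. The step ends with a -44.9 kcal/mol reaction energy at ωB97X-D/def2-TZVP//B3LYP-D3(BJ)/def2-SVP in the gas phase, in enthalpy, between the minima at the two ends of the path.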